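Let us begin at the reactant end of the path, with the two molecules as you see them drawn. Here is the step: `C/[CH:5]=[N+:8](/C)[O-:2].O=[N+]([O-])[C:9]1=[CH:7]CCC1>>C[C@H:5]1[N:8](C)[O:2][C@:9]2([N+](=O)[O-])CCC[C@H:7]12`. The step drawn here, read from left to right, is a 1,3-dipolar cycloaddition of a nitrone to an alkene. The ring that holds the reacting double bond sits under the dipole's middle atom, and the group on that ring's reacting carbon points away from that atom.

Read the first molecule with me. C5 carries a methyl group and one hydrogen, and it is double-bonded to N8. N8 carries a second methyl group and a formal positive charge, and O2, attached to N8, carries a formal negative charge. The dipole thus runs over three atoms: C5, N8 and O2. Now the second molecule. It holds a carbon ring of five atoms with one double bond in it. C9 and C7 share that double bond, C9 bears the nitro group, and C7 bears one hydrogen.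

Now compare the two sides of the arrow, and you can name the changes yourself. Two bonds form: C5-C7 and O2-C9. C5-N8 drops to a single bond, and C7-C9 drops to a single bond. C5, N8, O2, C9 and C7 end up in a new ring, fused to the old one along C7-C9.

You need two conventions in hand for the walk along the path. Unless something else is named, barriers are counted from the complex of the two partners and given in electronic energy, in the gas phase, at B3LYP-D3(BJ)/def2-SVP. Bond orders are Wiberg bond orders in the IAO basis and charges are IAO charges.

Keep your eye on two pairs of atoms, C5 with C7 and O2 with C9. In the calculation, 4% of the way along the stretch of the path in which the bonds change, the electronic energy at B3LYP-D3(BJ)/def2-SVP in the gas phase lies 5.8 kcal/mol above the complex of the two partners; C5-C7 measures 2.62 Å (bond order 0.08), O2-C9 measures 2.53 Å (0.06).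

Where does the transition state lie? The transition state comes at 42% of the stretch of the path in which the bonds change. How far have the two forming bonds come there? Early or late is judged here by the bond orders: on average the two forming bonds have come 38% of their way at the transition state (early under 40%, late over 60%), which makes it early; the place on the way, in per cent of the stretch, is a second measure. How high is that pass? The calculation finds a barrier that comes to 15.2 kcal/mol in electronic energy above the complex of the two partners at B3LYP-D3(BJ)/def2-SVP in the gas phase. Right beside it stands a barrier that comes to 19.9 kcal/mol in electronic energy above the complex of the two partners at ωB97M-V/def2-TZVP//B3LYP-D3(BJ)/def2-SVP in the gas phase.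

Do C5-C7 and O2-C9 change together, or one after the other? Along the path O2-C9 lags behind C5-C7. Which of them has come further at the transition state? C5-C7 is further along than O2-C9 at the transition state. And where does each reach the midpoint of its change? C5-C7 has made half of its change by 43% of the stretch of the path in which the bonds change, and O2-C9 has made half of its change by 65% of that stretch. The path has a single stage.

Now read C5-C7 and O2-C9 a second time. On the computed path, 97% of the way along the stretch of the path in which the bonds change, the electronic energy at B3LYP-D3(BJ)/def2-SVP in the gas phase lies 13.4 kcal/mol below the complex of the two partners; C5-C7 measures 1.57 Å (bond order 0.95), O2-C9 measures 1.50 Å (0.91). The path goes on beyond the point at 97% of that stretch: the energy there is still 13.8 kcal/mol above the minimum at the product end of the path. In the calculation the step carries a -27.2 kcal/mol reaction energy in electronic energy between the minima at the two ends of the path at B3LYP-D3(BJ)/def2-SVP in the gas phase.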